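In `C=[C:8]([N:6]=[C:9]=O)[NH:5]C` the carbon C8 carries three things: a terminal methylene group, joined by a double bond, the methylamino nitrogen N5, and the nitrogen N6 of an isocyanate group. N6 is doubly bonded to C9, and C9 is doubly bonded to oxygen. N5 bears one hydrogen and one methyl group. In the product `C=[C:8]=[N:6][C:9](=O)[NH:5]C` the methylamino group stands on C9, and C8 is left with two double bonds, one to the methylene carbon and one to N6.

Reading the two drawings side by side gives the bonds that change. N5-C9 forms. N5-C8 breaks. N6-C9 drops to a single bond, and C8-N6 rises to a double bond. The carbonyl oxygen stays on C9 throughout, and the hydrogen and the methyl group stay on N5. The amino group thus moves from C8 to C9 across N6, and at the saddle point the reacting atoms N5, C8, N6 and C9 form a ring of four atoms.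

The saddle point and the minima on both sides were optimised at B3LYP-D3(BJ)/def2-SVP; the two further levels are single points on those structures. Three questions are open. How high is the climb to the four-membered ring at the geometry's own level? How does the number move when the same structures are taken to each of the other levels? And where does the product minimum lie against the reactant minimum?

As to convention, what follows is electronic energy at B3LYP-D3(BJ)/def2-SVP in the gas phase wherever nothing else is named, with each barrier counted from the minimum at the reactant end of the path. For the migration the calculation finds a barrier of 45.0 kcal/mol in electronic energy above the minimum at the reactant end of the path at B3LYP-D3(BJ)/def2-SVP in the gas phase. The ends of the path are separated by a 7.2 kcal/mol reaction energy in electronic energy between the minima at the two ends of the path at B3LYP-D3(BJ)/def2-SVP in the gas phase.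

The level closest in name comes next, and it yields a barrier of 45.0 kcal/mol in electronic energy above the minimum at the reactant end of the path at B3LYP/def2-SVP//B3LYP-D3(BJ)/def2-SVP in the gas phase. As for the shift, going from B3LYP-D3(BJ)/def2-SVP to B3LYP/def2-SVP//B3LYP-D3(BJ)/def2-SVP, in electronic energy in the gas phase, moves the barrier, counted from the minimum at the reactant end of the path, by 0.0 kcal/mol, which counts as about the same. The same single points give a 6.1 kcal/mol reaction energy in electronic energy between the minima at the two ends of the path at B3LYP/def2-SVP//B3LYP-D3(BJ)/def2-SVP in the gas phase.

The remaining level differs in both parts of its name. For the product side it returns a 5.7 kcal/mol reaction energy in electronic energy between the minima at the two ends of the path at M06-2X/def2-TZVP//B3LYP-D3(BJ)/def2-SVP in the gas phase. The saddle point comes out with a barrier of 45.2 kcal/mol in electronic energy above the minimum at the reactant end of the path at M06-2X/def2-TZVP//B3LYP-D3(BJ)/def2-SVP in the gas phase. Set against the geometry's own level, going from B3LYP-D3(BJ)/def2-SVP to M06-2X/def2-TZVP//B3LYP-D3(BJ)/def2-SVP, in electronic energy in the gas phase, moves the barrier, counted from the minimum at the reactant end of the path, by 0.3 kcal/mol, which counts as about the same.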